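`COc1ccc([C:6]#[N+:7][S-:8])cc1.C[C:3]1=[CH:2]C1`

The bonds to make are C6-C2 and S8-C3, and the whole step stands in `COc1ccc([C:6]#[N+:7][S-:8])cc1.C[C:3]1=[CH:2]C1>>COc1ccc([C:6]2=[N:7][S:8][C@@:3]3(C)C[C@@H:2]23)cc1`. C6 carries the methoxyphenyl ring. C3 carries the methyl group, and C2 carries a hydrogen. C2-C3 is drawn double on the left, and it drops to a single bond. C6-N7 is drawn triple on the left and double on the right. On the right I count C6, N7, S8, C3 and C2 as a five-membered ring, and the three-membered ring of the alkene stays. The step drawn here, read from left to right, is a 1,3-dipolar cycloaddition of a nitrile sulfide to an alkene.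

Now the energies. The saddle point and the minima on both sides were optimised at B3LYP-D3(BJ)/def2-SVP, and every other level I use is a single point on those structures. I have three questions. How high is the barrier? What reaction energy goes with it? What does each other level make of this same saddle point? The level is B3LYP-D3(BJ)/def2-SVP in the gas phase and the energies are given in electronic energy, unless something else is named; a barrier is counted from the separated molecules.

I begin at the geometry's own level. The calculation gives a 2.0 kcal/mol barrier in electronic energy above the separated molecules at B3LYP-D3(BJ)/def2-SVP in the gas phase. Beside it I write a reaction energy of -68.5 kcal/mol in electronic energy between the separate, relaxed molecules of the two sides at B3LYP-D3(BJ)/def2-SVP in the gas phase.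

I will go through the rest one functional at a time, and within a functional one basis set at a time. Step one: dispersion term off, basis set unchanged. I note a 10.4 kcal/mol barrier in electronic energy above the separated molecules at B3LYP/def2-SVP//B3LYP-D3(BJ)/def2-SVP in the gas phase. The other end of the step comes with a reaction energy of -59.5 kcal/mol in electronic energy between the separate, relaxed molecules of the two sides at B3LYP/def2-SVP//B3LYP-D3(BJ)/def2-SVP in the gas phase. At B3LYP-D3(BJ)/def2-SVP, in electronic energy, the D3(BJ) dispersion term lowers the barrier, counted from the separated molecules, by 8.4 kcal/mol.

Step two: dispersion term still off, the other basis set. My next entry is a 10.8 kcal/mol barrier in electronic energy above the separated molecules at B3LYP/6-31G(d)//B3LYP-D3(BJ)/def2-SVP in the gas phase. Next to it goes a reaction energy of -59.8 kcal/mol in electronic energy between the separate, relaxed molecules of the two sides at B3LYP/6-31G(d)//B3LYP-D3(BJ)/def2-SVP in the gas phase. Going from B3LYP-D3(BJ)/def2-SVP to B3LYP/6-31G(d)//B3LYP-D3(BJ)/def2-SVP, in electronic energy in the gas phase, raises the barrier, counted from the separated molecules, by 8.8 kcal/mol.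

Step three: dispersion term back on, that basis set kept. I record a 2.4 kcal/mol barrier in electronic energy above the separated molecules at B3LYP-D3(BJ)/6-31G(d)//B3LYP-D3(BJ)/def2-SVP in the gas phase. The partner entry is a reaction energy of -68.8 kcal/mol in electronic energy between the separate, relaxed molecules of the two sides at B3LYP-D3(BJ)/6-31G(d)//B3LYP-D3(BJ)/def2-SVP in the gas phase. Going from B3LYP-D3(BJ)/def2-SVP to B3LYP-D3(BJ)/6-31G(d)//B3LYP-D3(BJ)/def2-SVP, in electronic energy in the gas phase, moves the barrier, counted from the separated molecules, by 0.4 kcal/mol, which counts as about the same.

One level remains, with a different functional and a different basis set. I enter a 6.2 kcal/mol barrier in electronic energy above the separated molecules at M06-2X/6-311+G(d,p)//B3LYP-D3(BJ)/def2-SVP in the gas phase. With it comes a reaction energy of -70.8 kcal/mol in electronic energy between the separate, relaxed molecules of the two sides at M06-2X/6-311+G(d,p)//B3LYP-D3(BJ)/def2-SVP in the gas phase. Going from B3LYP-D3(BJ)/def2-SVP to M06-2X/6-311+G(d,p)//B3LYP-D3(BJ)/def2-SVP, in electronic energy in the gas phase, raises the barrier, counted from the separated molecules, by 4.2 kcal/mol.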